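Which groups sit on or next to the reacting atoms? The reaction as drawn is `CS[c:6]1o[cH:2][cH:8][cH:4]1.N#C[C:9]#[C:7]C#N>>CS[C@@:6]12O[C@@H:2]([CH:8]=[CH:4]1)[C:7](C#N)=[C:9]2C#N`. The step drawn here, read from left to right, is a Diels-Alder reaction with an alkyne as the dienophile.

The furan carries a methylthio group on C6. Its five-membered ring runs from C6 through the ring oxygen to C2, then on to C8 and C4, and back to C6. C6 and C2 both stand next to the ring oxygen; C6 bears the sulfur of the methylthio group, while C2 bears a hydrogen. C4 and C8 bear one hydrogen each. The other molecule is dicyanoacetylene: C9 and C7 are joined by a triple bond, and each of these two atoms carries one cyano group.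

Which atoms become joined? C6-C9 is a new bond, and C2-C7 is a new bond. Two bonds form and none breaks. With C4 and C8 counted in, the reacting atoms form a ring of six atoms at the saddle point.

What becomes of the bonds already present? In the furan as drawn, C6-C4 and C8-C2 are the double bonds of the ring, and C4-C8 is the single bond between them. C6-C4 drops to a single bond, C8-C2 drops to a single bond, and C4-C8 rises to a double bond. The triple bond C9-C7 becomes a double bond.

What is new in the product? It is a bicyclic molecule in which the ring oxygen now bridges C6 and C2. C6 bears the methylthio group, the oxygen, C4 and C9; C2 bears its hydrogen, the oxygen, C8 and C7. C9 and C7 each keep their cyano group on the new double bond.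

Gas phase, electronic energies, barriers from the separated molecules; the geometries come from B3LYP-D3(BJ)/def2-SVP. This step's barrier reads 9.8 kcal/mol at B3LYP-D3(BJ)/def2-SVP and 13.8 kcal/mol at ωB97M-V/def2-TZVP, a move by +4.0 kcal/mol. The class's own record, 78 steps computed alike: a median move of +5.5 kcal/mol, eight of ten from +3.9 kcal/mol to +7.8 kcal/mol: this step lies inside that span. A next step of this class computed alike: its barrier at B3LYP-D3(BJ)/def2-SVP plus the class's median, give or take 2.3 kcal/mol, is what to expect at ωB97M-V/def2-TZVP: it held in eight of ten or more of these steps. Tried on this step: 15.3 kcal/mol expected, 13.8 kcal/mol found at ωB97M-V/def2-TZVP: off by 1.5 kcal/mol, inside the allowance.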